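What does it take for these two ketenes to join into one ring, and how high is the barrier?

The bonds to settle in `CCC=[C:3]=[O:7].O=[C:5]=[CH:2]Cl>>CC/C=[C:3]1\[O:7][C:5](=O)[C@H:2]1Cl` are four: C2-C3 forms, C5-O7 forms, C2-C5 drops to a single bond and C3-O7 drops to a single bond. No bond breaks outright, and no atom leaves. Take the partners one at a time. In `CCC=[C:3]=[O:7]` the carbon C3 carries two double bonds, one to O7 and one to the carbon that bears the ethyl group. In `O=[C:5]=[CH:2]Cl` the carbon C5 also carries two double bonds, one to C2 and one to an oxygen atom without a label, and C2 bears the chlorine and one hydrogen. So each partner offers a carbon with two double bonds at its centre, and each gives up one of those double bonds.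

Now read the product `CC/C=[C:3]1\[O:7][C:5](=O)[C@H:2]1Cl` by walking round it. From C2 the path runs to C3, from C3 to O7, from O7 to C5, and from C5 back to C2. That is a four-membered ring, with two atoms from each partner. The double bond from C3 to the ethyl-bearing carbon survives and now stands outside the ring. C5 keeps its unlabelled oxygen as a carbonyl group, and O7 becomes the ring oxygen next to it, so the product is a lactone. C2 stays bonded to its chlorine and hydrogen and is drawn with a defined configuration. All four bond changes belong to the same step, so there is one saddle point to ask about.

Each number in a solvent rests on single points at the gas-phase geometries, in electronic energy at B3LYP-D3(BJ)/def2-SVP, and is set against the gas phase; the barrier is counted from the complex of the two partners; up to 0.5 kcal/mol counts as about the same. For the union of these two ketenes the calculation finds a barrier of 20.3 kcal/mol in the gas phase. Acetonitrile lowers the barrier by 3.0 kcal/mol in the conductor-like model and lowers it by 3.0 kcal/mol in SMD. Toluene lowers the barrier by 1.5 kcal/mol in the conductor-like model and lowers it by 1.5 kcal/mol in SMD. Of the two solvents in the conductor-like model, acetonitrile gives the lower barrier, by 1.5 kcal/mol. By charge is meant the IAO charge. The labelled atoms are C3, the ring carbon that keeps the outer double bond, O7, the ring oxygen, C5, the carbonyl carbon, and C2, the carbon bearing the chlorine; at them C2-C3 forms, C5-O7 forms, C2-C5 drops to a single bond and C3-O7 drops to a single bond. The labelled atoms bear about as much charge, whatever its sign, at the transition state as at the reactant end of the path. Take 100 steps computed alike whose labelled atoms bear about as much charge, signs aside, at the transition state: acetonitrile in the conductor-like model lowers the barrier in 51 of them, leaves it about the same in 33 and raises it in 16; this step is among the 51 with the lower barrier; in SMD acetonitrile lowers this step's barrier.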